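Two bonds to make in `CC(C)C/[C:2](C)=[S+:4]/[O-:6].FC(F)(F)[C:9]#[CH:5]>>CC(C)C[C@@:2]1(C)[S:4][O:6][CH:5]=[C:9]1C(F)(F)F`: C2-C9 and O6-C5. None to break outright. C2-S4 is drawn double in the sulfine and drops to a single bond in the product. C9-C5 is drawn triple in the alkyne and drops to a double bond. S4-O6 is drawn single on both sides of the arrow, with a formal plus on S4 and a formal minus on O6 in the sulfine and neither in the product.

Now the atoms, one partner at a time. C2 carries a methyl group and an isobutyl group and is doubly bonded to S4. S4 carries O6, and O6 is terminal. So the chain C2, S4, O6 has two ends, C2 and O6, and those are the atoms that take up the alkyne. The alkyne has two ends as well: C5 carries the hydrogen and C9 carries the trifluoromethyl group. Which end goes where can be read off the product: C9 is bonded to C2, and C5 is bonded to O6. The carbon with the trifluoromethyl group therefore ends up next to the carbon with the two alkyl groups, and the carbon with the hydrogen ends up on oxygen.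

Both new bonds belong to the same step, and the two partners are joined at both ends, so a ring results. The product is a five-membered ring running C2, S4, O6, C5, C9 and back to C2. No atom is lost: the product holds every atom of the two reactants. C9-C5 is the one double bond of that ring. S4 has single bonds to C2 and O6, and O6 has single bonds to S4 and C5. C2 is a stereocentre in the product: its four substituents are the methyl group, the isobutyl group, S4 and C9. At the saddle point the reacting atoms form a ring of five atoms.

No structure was relaxed in a solvent: each number there rests on single points at the gas-phase geometries and is set against the gas phase; energies are electronic, at B3LYP-D3(BJ)/def2-SVP, the barrier counted from the complex of the two partners; 0.5 kcal/mol or less counts as about the same. The calculation gives the ring closure a barrier of 18.1 kcal/mol in the gas phase. In the conductor-like model acetonitrile raises the barrier by 0.8 kcal/mol and toluene raises it by 0.4 kcal/mol: the second counts as about the same as in the gas phase. In SMD acetonitrile raises the barrier by 0.4 kcal/mol and toluene raises it by 0.2 kcal/mol: both count as about the same as in the gas phase. Which of the two continuum models is used, the conductor-like one or SMD, moves the barrier by no more than 0.5 kcal/mol for either solvent. By charge is meant the IAO charge. The labelled atoms are C2, S4 and O6 in the sulfine and C5 and C9 in the alkyne, and the bonds that change at them are C2-C9, O6-C5, C2-S4, C9-C5 and S4-O6. At the transition state the labelled atoms bear 0.38 e less charge, signs aside, than at the reactant end of the path. Of every 100 steps computed alike whose labelled atoms bear over 0.10 e less charge, signs aside, at the transition state, acetonitrile in the conductor-like model lowers the barrier in 31, leaves it about the same in 36 and raises it in 33: this step is one of the 33 with the higher barrier; in SMD acetonitrile leaves this step's barrier about the same. A basis as small as def2-SVP describes oxidised sulfur poorly. B3LYP-D3(BJ)/def2-SVP puts this step's gas-phase barrier too low: on the same geometries ωB97M-V/def2-TZVP gives 25.4 kcal/mol.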